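`C[C@@:9]1([CH:8]=O)[CH:2]=[CH:4][CH:6]=[C:7]1C1CCCC1`

A: When the group on C7 goes from cyclopentyl to 4-methylphenyl, what happens to the barrier for moving the formyl carbon C8 from C9 to C7?

B: Draw it out before anything else. What are the two molecules?

A: The cyclopentyl member is `C[C@@:9]1([CH:8]=O)[CH:2]=[CH:4][CH:6]=[C:7]1C1CCCC1`, the 4-methylphenyl member `Cc1ccc([C:7]2=[CH:6][CH:4]=[CH:2][C@@:9]2(C)[CH:8]=O)cc1`. Each has a five-membered ring. C9 carries a methyl group and the formyl group, and its ring neighbour C7 carries the group that varies. For the cyclopentyl member the step is `C[C@@:9]1([CH:8]=O)[CH:2]=[CH:4][CH:6]=[C:7]1C1CCCC1>>C[C:9]1=[CH:2][CH:4]=[CH:6][C@:7]1(C1CCCC1)[CH:8]=O`. C8-C7 forms and C8-C9 breaks. C9-C2 and C6-C4 rise to double bonds, while C7-C6 and C4-C2 drop to single bonds.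

B: So the varied group stands on an atom that gains a bond, and the atom that loses one is next door. Does the swap touch the barrier? Does it touch the new bond at C7? Does it reach the bond breaking at C9? Where does each step end?

A: Take the energies to begin with. Here barriers are counted from the reactant at its lowest located minimum; unless something else is named they are given in electronic energy, in the gas phase, at ωB97M-V/def2-TZVP//B3LYP-D3(BJ)/def2-SVP. In the calculation, from the cyclopentyl member to the 4-methylphenyl member the barrier in electronic energy above the reactant at its lowest located minimum at ωB97M-V/def2-TZVP//B3LYP-D3(BJ)/def2-SVP in the gas phase goes up by 2.4 kcal/mol, from 14.3 kcal/mol to 16.7 kcal/mol.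

B: Now the transition states. Start at C7, where the swap was made. How does C8-C7 compare across the pair?

A: By bond order is meant the Wiberg bond order in the IAO basis, at B3LYP-D3(BJ)/def2-SVP. Across the pair, the two members are about the same in the C8-C7 distance and the mean share of their change in bond order that the two forming and breaking bonds have made, all at the transition state.

B: And the bond that is breaking, C8-C9?

A: C8-C9 at the transition state of the 4-methylphenyl member, 1.91 Å, is longer than that bond at the transition state of the cyclopentyl member, 1.86 Å.

B: Within each member, how do the two bonds at C8 stand against each other?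

A: C8-C7 at the transition state of the cyclopentyl member, 1.87 Å, and C8-C9, 1.86 Å, are about the same. Likewise, C8-C7 at the transition state of the 4-methylphenyl member, 1.89 Å, and C8-C9, 1.91 Å, are about the same. As for the place on the path, the transition state is central in both members.

B: How evenly do the bonds change in each?

A: The cyclopentyl member shows a synchronicity of 0.93 at the transition state of the cyclopentyl member, and the 4-methylphenyl member shows a synchronicity of 0.88 at the transition state of the 4-methylphenyl member.

B: Where does each step end?

A: As computed, the reaction energy in electronic energy between the separate, relaxed molecules of the two sides at ωB97M-V/def2-TZVP//B3LYP-D3(BJ)/def2-SVP in the gas phase for the cyclopentyl member, -1.0 kcal/mol, is lower than that for the 4-methylphenyl member, 4.2 kcal/mol.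

B: What do the barriers look like at the level used for the geometries?

A: In the calculation, the barrier in electronic energy above the reactant at its lowest located minimum at B3LYP-D3(BJ)/def2-SVP in the gas phase for the cyclopentyl member, 13.8 kcal/mol, is lower than that for the 4-methylphenyl member, 17.3 kcal/mol.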